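What changes between the two ends of this step, and how should I read its number?

Start with what sits at the reacting atoms in `FC(F)(F)/[N:9]=[CH:2]/[CH:7]=[N+:4]=[N-:1]`: N9 carries the trifluoromethyl group and is double-bonded to C2, while N1 is the end nitrogen of the diazo group, with a formal minus charge, bonded only to N4, which bears the formal plus charge. C2 and C7 each carry one hydrogen, and C7 is double-bonded to N4. On the other side stands `FC(F)(F)[n:9]1[n:1][n:4][cH:7][cH:2]1`.

As drawn, from left to right, this step is a ring closure of an alpha-diazoimine to a 1,2,3-triazole.

The drawing has one new bond, N9-N1, and it closes a five-membered ring of N9, N1, N4, C7 and C2. No bond is gone. With the ring drawn in localised bonds, N9-C2 and C7-N4 each drop to a single bond and C2-C7 rises to a double bond. The product carries no formal charges.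

Reaction energies are differences between the reactant and the product, each at its lowest located minimum; electronic energies in the gas phase are used throughout; one set of geometries, optimised at B3LYP-D3(BJ)/def2-SVP, serves both levels. This step's reaction energy is -8.8 kcal/mol at B3LYP-D3(BJ)/def2-SVP and -12.6 kcal/mol at ωB97M-V/def2-TZVP: the reaction energy shifts by -3.8 kcal/mol. Over 92 counted steps of this class, the shift has its median at -4.5 kcal/mol; -5.7 kcal/mol to -3.9 kcal/mol holds eight of ten; this step, one of those counted, lies over that span. For a further step in this class, the estimate of the reaction energy at ωB97M-V/def2-TZVP is the value at B3LYP-D3(BJ)/def2-SVP less 4.5 kcal/mol, usually to within 1.2 kcal/mol, that span's farthest reach from its median; it is the shift's spread that the margin measures: how near either level comes to the true value is another matter. For this step the rule yields -8.8 kcal/mol less 4.5 kcal/mol, that is -13.3 kcal/mol, where ωB97M-V/def2-TZVP gives -12.6 kcal/mol, 0.7 kcal/mol away, inside the margin; since the margin is the span's longer side, a step beyond the end nearer the median can still lie inside it.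

How often such an estimate holds was counted on some computed cases of the class; for further cases it may hold less often.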